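What can be read off the structures? The diene `[CH2:5]=[CH:8][C:6](=[CH2:7])Cl` carries a chlorine atom on C6, an inner carbon, and its ends C5 and C7 are both methylene groups. The alkene `[CH2:4]=[C:9](SC)C(=O)OC` bears an ester group and a methylthio group on C9, and C4 is a bare methylene end. C5-C4 forms and C7-C9 forms, giving the six-membered ring of `COC(=O)[C@:9]1(SC)[CH2:4][CH2:5][CH:8]=[C:6](Cl)[CH2:7]1`. In the same step C8-C6 rises to a double bond, while C5-C8, C6-C7 and C4-C9 drop to single bonds.

How high would the climb be, judged from the drawings alone? The forecaster reasoned that the ester group pulls electron density from the alkene and that the methylthio group on the same carbon feeds some back. It thought the chlorine atom would help the diene only a little. The forecaster judged the orientation, with chlorine meta to the quaternary carbon, to be the electronically poorer match, so it expected a barrier somewhat above that of a plain diene with a simple acrylate.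

And the energy of reaction? The forecaster expected a strong release of energy because two pi bonds become two sigma bonds. It reasoned that the quaternary carbon and the new ring would take back part of that release.

Which convention applies to the energies? Throughout, the level is ωB97M-V/def2-TZVP//B3LYP-D3(BJ)/def2-SVP in the gas phase and the energies are given in electronic energy, unless something else is named; a barrier is counted from the separated molecules.

With the endo saddle point and its ring of six reacting atoms located, the calculation gives a 20.3 kcal/mol barrier in electronic energy above the separated molecules at ωB97M-V/def2-TZVP//B3LYP-D3(BJ)/def2-SVP in the gas phase. On the height of that climb, the blind forecast of 20.0 kcal/mol for the barrier in electronic energy above the separated molecules at ωB97M-V/def2-TZVP//B3LYP-D3(BJ)/def2-SVP in the gas phase was 0.3 kcal/mol too low, which counts as a hit.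

For the product side it yields a reaction energy in electronic energy between the separate, relaxed molecules of the two sides at ωB97M-V/def2-TZVP//B3LYP-D3(BJ)/def2-SVP in the gas phase that comes to -47.8 kcal/mol. The blind forecast of -33.0 kcal/mol for the reaction energy in electronic energy between the separate, relaxed molecules of the two sides at ωB97M-V/def2-TZVP//B3LYP-D3(BJ)/def2-SVP in the gas phase was 14.8 kcal/mol too high.

What does the other starting point give? The two partners form a complex, and from there the same saddle point stands as a 23.7 kcal/mol barrier in electronic energy above the complex of the two partners at ωB97M-V/def2-TZVP//B3LYP-D3(BJ)/def2-SVP in the gas phase.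

What do other levels make of the same geometries? Computed side by side, keeping the structures of the saddle point and of the minima on both sides as B3LYP-D3(BJ)/def2-SVP gave them, the barrier in electronic energy above the separated molecules in the gas phase is 11.8 kcal/mol at B3LYP-D3(BJ)/def2-SVP, 13.8 kcal/mol at PBE0-D3(BJ)/def2-TZVP, 18.8 kcal/mol at ωB97X-D/6-311+G(d,p), 20.9 kcal/mol at ωB97X-D/def2-TZVP and 20.3 kcal/mol at ωB97M-V/def2-TZVP.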